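I start from the drawing: `C[CH2:5][OH:7].COC(=O)C[N:4]=[C:6](C)C>>C[CH:5]=[O:7].COC(=O)C[NH:4][CH:6](C)C`. I read the groups. C5 carries a methyl group, O7 and H5. O7 carries H7. C6 carries two methyl groups and is doubly bonded to N4. N4 carries a methylene group, and that methylene carries the ester group.

The step drawn here, read from left to right, is an uncatalysed transfer of two hydrogens from an alcohol to an imine.

Now the bonds. H5 must leave C5 and end on C6. H7 must leave O7 and end on N4. So two bonds form, H5-C6 and H7-N4. Two bonds break, H5-C5 and O7-H7. C5-O7 rises to a double bond. C6-N4 drops to a single bond. I commit to that reading.

What should happen from these structures alone? The forecaster reasoned that N4 was the most basic site. It reasoned that H7 was the most acidic hydrogen present. The change at O7-H7 should then run ahead of the change at H5-C6. The forecaster pictured C6 growing more electrophilic as H7 neared N4. That should pull H5 across from C5. The forecaster pictured both transfers passing through a single transition state, on a path of one stage. It expected that transition state to be central. The forecaster reasoned that with no metal or acid catalyst the barrier would have to pay for H5-C5 breaking in a weakly polarised hydride shift.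

Now I need numbers. Unless something else is named, an energy here is an electronic energy at B3LYP-D3(BJ)/def2-SVP in the gas phase and a barrier is counted from the complex of the two partners. Charges are IAO charges and bond orders are Wiberg bond orders in the IAO basis.

I watch H5 and H7. In the calculation, the point at 3% of the stretch of the path in which the bonds change has an electronic energy at B3LYP-D3(BJ)/def2-SVP in the gas phase of 12.0 kcal/mol above the complex of the two partners, with 1.89 Å for H5-C6 (bond order 0.05), 1.63 Å for H7-N4 (0.16), 1.10 Å for H5-C5 (0.89), 0.99 Å for O7-H7 (0.72).

Where does the transition state lie? The transition state is reached at 41% of the stretch of the path in which the bonds change.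

How high is that point? The calculation returns a 38.0 kcal/mol barrier in electronic energy above the complex of the two partners at ωB97M-V/def2-TZVP//B3LYP-D3(BJ)/def2-SVP in the gas phase. Beside it stands a 30.0 kcal/mol barrier in electronic energy above the complex of the two partners at B3LYP-D3(BJ)/def2-SVP in the gas phase. The blind forecast of 32.0 kcal/mol for the barrier in electronic energy above the complex of the two partners at B3LYP-D3(BJ)/def2-SVP in the gas phase proved 2.0 kcal/mol too high, which counts as a hit.

I turn to the four bonds at that point. The blind forecast that the transition state would be central holds: at the transition state the four forming and breaking bonds stand, on average, at 50% of their change in bond order; under 40% counts as early and over 60% as late, so it is central; the per cent of the stretch measures something else, the place on the way.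

Do the bonds change together or one after the other? The blind forecast that O7-H7 would change before H5-C6 along the path stays open: the calculation does not settle it.

And the shape of the whole path? The forecast that the path would run in one stage holds: the path runs in one stage.

Then I read H5-C5 and O7-H7 again. On the computed path, the point at 76% of the stretch of the path in which the bonds change has an electronic energy at B3LYP-D3(BJ)/def2-SVP in the gas phase of 13.4 kcal/mol above the complex of the two partners, with 1.13 Å for H5-C6 (bond order 0.81), 1.02 Å for H7-N4 (0.84), 1.73 Å for H5-C5 (0.10), 1.79 Å for O7-H7 (0.06).

From the point at 76% of that stretch the energy has 13.0 kcal/mol yet to fall to the minimum at the product end of the path. The step comes with a 0.4 kcal/mol reaction energy in electronic energy between the minima at the two ends of the path at B3LYP-D3(BJ)/def2-SVP in the gas phase.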